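How high is the barrier of the step `CC(C)[C:5]#[C:9][CH2:3][O:4][S:7]c1ccccc1>>CC(C)[C:5](=[C:9]=[CH2:3])[S@:7](c1ccccc1)=[O:4]`, and what do the changing bonds and the transition state look like?

At first sight of the structures the forecaster pictured one closed loop of moving electrons. The step drawn here, read from left to right, is a [2,3]-sigmatropic rearrangement of a propargylic sulfenate to an allenyl sulfoxide.

The drawn structures can be read directly. In the reactant C3 bears O4, O4 bears S7, and S7 bears the phenyl ring. C9 joins C3 to the triple bond with C5, the carbon that carries the isopropyl group. In the product S7 is bonded to C5, to O4 and to the phenyl ring, and C5, C9 and C3 make up the allene. C5-S7 forms and C3-O4 breaks in the same step; C9-C3 rises to a double bond, O4-S7 rises to a double bond, and C5-C9 goes from a triple to a double bond.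

The forecaster reasoned that a closed loop would need no charge-separated intermediate. It thought the sulfur lone pairs would make S7 a willing partner for C5. It argued that O4 should leave C3 easily, since it would keep its bond to S7 and simply gain a second one. The forecaster concluded that these features should ease the barrier. The forecaster expected C3-O4 to be stretched and C5-S7 to stay long at the transition state, since it thought sulfur bonds inherently long and the ring loose. The forecaster reasoned that a sulfoxide should lie below a sulfenate ester, so the step should run downhill. The forecaster judged the transition state central after balancing bond breaking against that downhill run.

The calculation now takes up the path itself. The path has a single stage, and the saddle point between its two ends has a single imaginary frequency of 266i cm-1. At that saddle point the reacting atoms form a ring of five atoms.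

Take the carbon-oxygen bond. The optimised reactant has a C3-O4 distance of 1.44 Å at the reactant end of the path. The saddle point stands at a C3-O4 distance of 2.05 Å at the transition state. The forecast of 2.00 Å for C3-O4 turned out 0.05 Å too short, which counts as a hit.

Now the carbon-sulfur bond. The saddle point places its two atoms at a C5-S7 distance of 2.37 Å. The forecast of 2.45 Å for C5-S7 turned out 0.08 Å too long, which counts as a hit. The path closes with a C5-S7 distance of 1.87 Å at the product end of the path.

The charges are IAO charges and the bond orders are of Wiberg's kind, in the IAO basis, at B3LYP-D3(BJ)/def2-SVP. How far has each bond come at the saddle point? The two bonds that form and break carry a bond order of 0.34 for C5-S7 at the transition state and a bond order of 0.37 for C3-O4. Elsewhere in the ring stand a bond order of 1.49 for C9-C3, a bond order of 1.17 for O4-S7 and a bond order of 2.30 for C5-C9. C5-S7 has made 44% of its change in bond order, and C3-O4 has made 61% of its change in bond order. The two forming and breaking bonds have made 53% of their change in bond order on average, beside a synchronicity of 0.84 at the transition state. The motion across the saddle point divides as well: C5-S7 makes up 29% of the stretching of the two forming and breaking bonds in the imaginary mode, and C3-O4 makes up 71% of the stretching of the two forming and breaking bonds in the imaginary mode.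

The charges belong to the same question. Sulfur goes from a charge of 0.39 e on S7 at the reactant end of the path to a charge of 0.72 e on S7 at the transition state. Its oxygen partner goes from a charge of -0.50 e on O4 at the reactant end of the path to a charge of -0.69 e on O4 at the transition state. The blind forecast that the transition state would be central holds: the saddle point is central.

What remains is the height of the climb. The level is ωB97M-V/def2-TZVP//B3LYP-D3(BJ)/def2-SVP in the gas phase, the energies are given in electronic energy and a barrier is counted from the reactant at its lowest located minimum, unless something else is named. The calculation gives a reaction energy that comes to -1.4 kcal/mol between the reactant and the product, each at its lowest located minimum, in electronic energy at ωB97M-V/def2-TZVP//B3LYP-D3(BJ)/def2-SVP in the gas phase. As for the surroundings, at B3LYP-D3(BJ)/def2-SVP, in electronic energy, the SMD (solvation model based on density) continuum model of acetonitrile in place of the gas phase moves the barrier, counted from the reactant at its lowest located minimum, by 0.2 kcal/mol: the two values count as about the same. Likewise, at B3LYP-D3(BJ)/def2-SVP, in electronic energy, the SMD (solvation model based on density) continuum model of toluene in place of the gas phase moves the barrier, counted from the reactant at its lowest located minimum, by 0.3 kcal/mol: the two values count as about the same. The barrier in electronic energy above the reactant at its lowest located minimum in the gas phase, always with the saddle point and the minima on both sides as optimised at B3LYP-D3(BJ)/def2-SVP, comes to 22.4 kcal/mol at B3LYP-D3(BJ)/def2-SVP, 22.5 kcal/mol at B3LYP/6-31G(d), 16.3 kcal/mol at B3LYP-D3(BJ)/def2-TZVP, 29.4 kcal/mol at M06-2X/6-311+G(d,p) and 24.1 kcal/mol at ωB97M-V/def2-TZVP. The blind forecast of 20.0 kcal/mol for the barrier in electronic energy above the reactant at its lowest located minimum at ωB97M-V/def2-TZVP//B3LYP-D3(BJ)/def2-SVP in the gas phase turned out 4.1 kcal/mol too low.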